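Which bonds have to be made in `COC(=O)C[C:7]#[N+:9][S-:5].CO/[CH:6]=[CH:1]/C>>COC(=O)C[C:7]1=[N:9][S:5][C@H:6](OC)[C@H:1]1C`? I read them off. C7-C1 forms and S5-C6 forms. As drawn, none breaks. C7-N9 is drawn triple on the left and double on the right. C1-C6 drops to a single bond. Now the atoms around them. N9 carries the formal positive charge and S5 the formal negative charge. C6 bears the methoxy group, C1 bears the methyl group, and C7 bears the methylene that leads to the ester group. C7 is joined to C1 and S5 to C6, so a ring of five closes: C7, N9, S5, C6, C1.

As drawn, from left to right, this step is a 1,3-dipolar cycloaddition of a nitrile sulfide to an alkene.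

Now the energy surface. The saddle point and the minima on both sides were optimised at B3LYP-D3(BJ)/def2-SVP. That is the level of the geometries. The other two levels, B3LYP-D3(BJ)/def2-TZVP and M06-2X/def2-TZVP, are single points on those geometries. Three questions stay open. How high is this barrier at each level? How far does the number differ from level to level? Which way does each shift go?

I fix the convention before any energy: barriers are counted from the separated molecules; unless something else is named they are given in electronic energy, in the gas phase, at B3LYP-D3(BJ)/def2-SVP.

I take the shifts ahead of the barriers, in the order just named. In the calculation, set against B3LYP-D3(BJ)/def2-SVP, B3LYP-D3(BJ)/def2-TZVP//B3LYP-D3(BJ)/def2-SVP raises the barrier, counted from the separated molecules, by 2.8 kcal/mol, both in electronic energy in the gas phase. I move on to the other single point. Here, set against B3LYP-D3(BJ)/def2-SVP, M06-2X/def2-TZVP//B3LYP-D3(BJ)/def2-SVP raises the barrier, counted from the separated molecules, by 7.5 kcal/mol, both in electronic energy in the gas phase.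

Now the barriers themselves, in the same order, starting from the level of the geometries. This step has a barrier of 2.6 kcal/mol in electronic energy above the separated molecules at B3LYP-D3(BJ)/def2-SVP in the gas phase. Then comes a barrier of 5.4 kcal/mol in electronic energy above the separated molecules at B3LYP-D3(BJ)/def2-TZVP//B3LYP-D3(BJ)/def2-SVP in the gas phase. The last of the three is a barrier of 10.2 kcal/mol in electronic energy above the separated molecules at M06-2X/def2-TZVP//B3LYP-D3(BJ)/def2-SVP in the gas phase.

The far end of the path is still open. What separates the two sides in energy? The calculation has a reaction energy of -45.3 kcal/mol in electronic energy between the separate, relaxed molecules of the two sides at B3LYP-D3(BJ)/def2-SVP in the gas phase. Next stands a reaction energy of -42.5 kcal/mol in electronic energy between the separate, relaxed molecules of the two sides at B3LYP-D3(BJ)/def2-TZVP//B3LYP-D3(BJ)/def2-SVP in the gas phase. The third entry is a reaction energy of -46.6 kcal/mol in electronic energy between the separate, relaxed molecules of the two sides at M06-2X/def2-TZVP//B3LYP-D3(BJ)/def2-SVP in the gas phase.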